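`CO[C:1]1=[CH:7][C@H:8](c2ccoc2)[C:5]1=O`

Bonds first, for later me. C5-C8 is the one bond that breaks here, and the drawing shows none forming: `CO[C:1]1=[CH:7][C@H:8](c2ccoc2)[C:5]1=O>>CO[C:1](/[CH:7]=[CH:8]\c1ccoc1)=[C:5]=O`.

As drawn, from left to right, this step is an electrocyclic ring opening of a cyclobutenone to a vinylketene.

Reading the left side: the ring has four atoms, C1, C7, C8 and C5. C1 carries the methoxy group and is double-bonded to C7, which bears one hydrogen. C8 is the stereocentre; it holds a hydrogen and the furan ring. C5 is the carbonyl carbon, joined to C1 and C8.

Reading the right side: the ring is gone, and an open chain runs from the furan ring through C8 and C7 to C1, then on through C5 to the oxygen. C1 keeps its methoxy group, and C5 keeps its oxygen. The drawn orders shift as well. C1-C7 drops to a single bond. C7-C8 rises to a double bond. C5-C1 rises to a double bond.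

Open at this stage: how high the top of the path lies, where on the way it sits, and how the breaking bond stands at each place.

Now the path itself, from the reactant end to the product end. The level is B3LYP-D3(BJ)/def2-SVP in the gas phase, the energies are given in electronic energy and a barrier is counted from the minimum at the reactant end of the path, unless something else is named. By bond order is meant the Wiberg bond order in the IAO basis, by charge the IAO charge.

C5-C8 is the bond to look at along the way. The point at 48% of the stretch of the path in which the bonds change has an electronic energy at B3LYP-D3(BJ)/def2-SVP in the gas phase of 27.8 kcal/mol above the minimum at the reactant end of the path, with 2.10 Å for C5-C8 (bond order 0.49).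

Where on the stretch does C5-C8 pass its midpoint? C5-C8 is half changed at 50% of the stretch of the path in which the bonds change.

Where does the transition state lie? The transition state is reached at 61% of that stretch.

What do the energy and C5-C8 look like at that place? The point at 61% of the stretch of the path in which the bonds change has an electronic energy at B3LYP-D3(BJ)/def2-SVP in the gas phase of 29.7 kcal/mol above the minimum at the reactant end of the path, with 2.22 Å for C5-C8 (bond order 0.35).

How high is the barrier, then? The climb comes out as a 29.7 kcal/mol barrier in electronic energy above the minimum at the reactant end of the path at B3LYP-D3(BJ)/def2-SVP in the gas phase. Right beside it stands a 34.6 kcal/mol barrier in electronic energy above the minimum at the reactant end of the path at ωB97M-V/def2-TZVP//B3LYP-D3(BJ)/def2-SVP in the gas phase.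

Is this saddle point early or late? Judged by how far the bond change has come at the transition state, 65% (under 40% early, over 60% late), the transition state is late; the per cent of the stretch says where it lies on the way, which is another measure. The path has a single stage.

Now C5-C8 once more, on the product side of the transition state. The point at 77% of the stretch of the path in which the bonds change has an electronic energy at B3LYP-D3(BJ)/def2-SVP in the gas phase of 27.2 kcal/mol above the minimum at the reactant end of the path, with 2.37 Å for C5-C8 (bond order 0.20).

At 77% of that stretch the path is not yet at its end: the energy there lies 17.9 kcal/mol above the minimum at the product end of the path. The calculation gives a reaction energy that comes to 9.3 kcal/mol in electronic energy between the minima at the two ends of the path at B3LYP-D3(BJ)/def2-SVP in the gas phase.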